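`O=C[C:2](=O)[CH2:7][CH3:3]`

Which bonds have to be made and broken here: C2-H3, C3-H3 and C7-C2? Read them off the reaction as drawn: `O=C[C:2](=O)[CH2:7][CH3:3]>>[CH2:3]=[CH2:7].O=C[CH:2]=O`. What changes in this step is this: a carbon-hydrogen bond forms, a carbon-carbon bond breaks, a carbon-hydrogen bond breaks and a carbon-carbon single bond becomes a double bond; the class of this step holds steps that start from one molecule, taken from two public data sets and computed anew, that share one pattern of such changes with it. The sorting looks at the changing bonds and at which of them share an atom, at nothing beyond in the molecule; the members hold up to 10 non-hydrogen atoms.

What are you looking at on the left? The reactant is an open carbon chain with an aldehyde group at one end. Next to that group stands the ketone carbon C2, which bears its oxygen, the aldehyde carbon and the methylene carbon C7. C7 bears two hydrogens and is joined to C3, the methyl carbon at the other end of the chain. H3 is one of the three hydrogens on C3. Where does H3 end up? C3-H3 breaks and C2-H3 forms, so the hydrogen passes from one end of the C3, C7, C2 stretch to the other. In the same step C7-C2 breaks and C7-C3 rises to a double bond, and one molecule becomes two. What do you have on the right? You have ethene, with C3 and C7 each a methylene end, and glyoxal, where C2 now bears the former H3 beside its oxygen and the aldehyde carbon. At the saddle point, C2, H3, C3 and C7 form a ring of four atoms.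

Geometries from B3LYP-D3(BJ)/def2-SVP; on them electronic energies in the gas phase, barriers from the minimum at the reactant end of the path. +1.2 kcal/mol: by so much this step's barrier moves from M06-2X/def2-TZVP, 77.7 kcal/mol, to ωB97M-V/def2-TZVP, 78.9 kcal/mol. Among the 309 steps of its class computed alike the median move is +0.2 kcal/mol; between -1.6 kcal/mol and +1.3 kcal/mol lie eight of ten: this step lies inside that span. In the median the class hardly moves, by +0.2 kcal/mol: what matters is the allowance; the barrier at ωB97M-V/def2-TZVP of a next step computed alike is estimated by its barrier at M06-2X/def2-TZVP with the class's median added, give or take 1.8 kcal/mol: the sum lay that near in eight of ten or more of the steps counted. This step's own two misses: 1.2 kcal/mol with nothing added, 1.0 kcal/mol with the median added (77.9 kcal/mol against 78.9 kcal/mol); the second is within the allowance. This step belongs to the 309 steps counted.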